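`c1ccc(Cn2c3c(nc2)[CH2:5][N:1]([C@@H:7](C3)[C:2](O)=[O:8])[C:4](=[O:3])[C:6](=O)c2ccccc2)cc1`

How high is the barrier to turning the C4-N1 bond in this molecule?

`c1ccc(Cn2c3c(nc2)[CH2:5][N:1]([C@@H:7](C3)[C:2](O)=[O:8])[C:4](=[O:3])[C:6](=O)c2ccccc2)cc1`

The ring nitrogen N1 is bonded to the methylene carbon C5, to the ring carbon C7 and to C4, which carries O3 and the benzoyl carbon C6. The motion is a rotation around the carbon-nitrogen bond in a tertiary amide. C7 carries the carboxylic acid carbon C2 with its oxygen O8, and the ring containing N1 is fused to an imidazole bearing a benzyl group. The origin of both geometries and energies is the neural network potential OrbMol v2.

A blind forecast came first; it saw the drawing, the kind of step and a note on the starting form, and no number. The forecaster began with the cost of pulling the N1 lone pair out of overlap with the C4 carbonyl. That cost seemed somewhat below that of an ordinary tertiary amide in the gas phase, as the neighbouring ketone competed electronically and the crowded nitrogen, flanked by C5 and the substituted C7, already strained the planar form. The electron-poor C4 still drew on the lone pair, however, and the barrier was not going to collapse. At the top of the barrier the nitrogen was expected to pyramidalize and the lone pair to leave conjugation, stretching C4-N1 toward an ordinary single bond between nitrogen and an acyl carbon. In the starting form, the forecaster reasoned, C7 lay on the benzoyl side, where the acid could reach only the ketone oxygen through a larger, looser hydrogen-bonded ring. In the final form C7 faced O3, offering a compact hydrogen bond from the acid to the more basic amide oxygen, while the benzoyl group moved beside the less hindered methylene C5, and this internal hydrogen bond was judged to favour the final form modestly.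

Values are gas-phase electronic energy, counted from the starting form. The calculated profile has a saddle point 16.0 kcal/mol above the start and a barrier of 14.0 kcal/mol for the way back. The barrier is that of a single initial conformer. Counted from the start, the final form is 2.0 kcal/mol higher. For the barrier the forecast came to 14.5 kcal/mol, 1.5 kcal/mol too low. The forecast of -2.0 kcal/mol for end minus start was 4.0 kcal/mol too low. OrbMol v2 was built to copy ωB97M-V with def2-TZVPD.

The geometry follows the same path. Seen along the moving bond, C5 and C7 trade places: C5 is on the side of O3 in the starting form, C7 in the final form. The torsion angle O3-C4-N1-C5 goes from about 15° through 49° at the top of the barrier to about 165°. At the top of the barrier the dihedral angle O3-C4-N1-C7 comes to -78°; it is about 175° in the starting form and about 0° in the final form. At the top of the barrier C5 and C7 straddle the carbonyl plane and lean toward O3. C4-N1 goes from 1.36 Å through 1.44 Å at the top of the barrier to 1.36 Å. For the axis at the saddle point the guess, 1.44 Å, equals what was computed. At the top of the barrier the sum of the three bond angles at N1 comes to about 335°; it is 358° in the starting form and 357° in the final form. On the ketone side, C4-C6 runs from 1.53 Å through 1.54 Å at the top of the barrier to 1.53 Å. The acid group takes part as well: a turn about C7-C2 comes with the motion. The dihedral angle N1-C7-C2-O8 reads 5° at the top of the barrier, against about 25° in the starting form and about -45° in the final form. Only one of the two ways over the top was followed.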